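How high is the climb for this chain to close to a ring, and what does the structure look like at the top? The step as drawn is `CCC[C:5]([C:9](C)=[CH2:1])=[N+:7]=[N-:6]>>CCC[C:5]1=[C:9](C)[CH2:1][N:6]=[N:7]1`. As drawn, from left to right, this step is a 1,5-electrocyclisation of a vinyldiazo compound to a 3H-pyrazole.

Start with the drawing. The chain runs from the methylene end C1 through C9, which bears a methyl group, to C5, which bears the propyl chain and the diazo unit. In that unit N7 is the inner nitrogen and has the formal positive charge, and N6 is the terminal nitrogen and has the formal negative charge. The product carries neither formal charge and holds a five-membered ring.

One new bond closes that ring: C1-N6 forms. C1-C9 and C5-N7 drop to single bonds, and C9-C5 rises to a double bond. N7-N6 is drawn double on both sides. The methyl group stays on C9 and the propyl chain on C5.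

Before any question on the bonds, a word on terms: by bond order is meant the Wiberg bond order in the IAO basis, by charge the IAO charge, at B3LYP-D3(BJ)/def2-SVP. What has to be known? How long is the forming bond at the transition state? What has become of the bonds around it by then? Does charge shift at the two ends that meet? How high is the barrier, and where does the step end?

Take the forming bond. The optimised structure has C1-N6 at 2.22 Å at the transition state, and the closed ring has C1-N6 at 1.47 Å at the product end of the path. At the saddle point the calculation finds a bond order of 0.43 for C1-N6 at the transition state. C1-N6 has covered 38% of the way to its product bond order.

What of the two carbon-carbon bonds of the chain? They stand at a bond order of 1.43 for C1-C9 and a bond order of 1.37 for C9-C5. Between the two nitrogens there is a bond order of 2.10 for N7-N6.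

Where between reactant and product does this structure lie? The transition state is early. As for the course of the change, along the path the bonds change in one stage.

Now the charges at the two ends. The nitrogen end has -0.14 e on N6 at the reactant end of the path and -0.10 e on N6 at the transition state. The methylene end has -0.35 e on C1 at the reactant end of the path and -0.35 e on C1 at the transition state.

That leaves the height of the climb. Energies are given in electronic energy at B3LYP-D3(BJ)/def2-TZVP//B3LYP-D3(BJ)/def2-SVP in the gas phase and a barrier is counted from the reactant at its lowest located minimum, unless something else is named. The closure faces a 25.5 kcal/mol barrier at B3LYP-D3(BJ)/def2-TZVP//B3LYP-D3(BJ)/def2-SVP in the gas phase, in electronic energy, above the reactant at its lowest located minimum. And where does it end? The step closes with a -9.1 kcal/mol reaction energy at B3LYP-D3(BJ)/def2-TZVP//B3LYP-D3(BJ)/def2-SVP in the gas phase, in electronic energy, between the reactant and the product, each at its lowest located minimum. With the geometries unchanged, a better level, ωB97M-V/def2-TZVP, gives this step a reaction energy of -16.5 kcal/mol.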